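In the pyrone `O=c1o[cH:9][c:6](F)[cH:2][cH:8]1` the fluorine stands on C6, and C6 is bonded to C9, which also carries the ring oxygen. At the other end of the ring's carbon chain, C8 is bonded to C2 and to the carbonyl carbon. In the alkyne `c1csc([C:4]#[CH:3])c1` the thiophene ring sits on C4, while C3 carries only a hydrogen. The step as a whole reads `O=c1o[cH:9][c:6](F)[cH:2][cH:8]1.c1csc([C:4]#[CH:3])c1>>O=C1O[C@@H:9]2[C:6](F)=[CH:2][C@H:8]1[C:4](c1cccs1)=[CH:3]2`. As drawn, from left to right, this step is a Diels-Alder reaction of a 2-pyrone with an alkyne. Two bonds form, C8-C4 and C9-C3. In the product as drawn the fluorine stays on C6, C2-C6 is a double bond, C2-C8 and C6-C9 are single bonds, and C3-C4 has dropped from a triple to a double bond.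

From these structures the forecaster reasoned that several costs should weigh on the barrier. It expected the delocalization of the pyrone ring to be lost on the way to the adduct. The alkyne was thought to be only mildly activated. The forecaster thought the thiophene ring would improve the electronic match with the pyrone, but it also mistakenly expected a loss of conjugation at C4, where the thiophene in fact stays conjugated with what becomes the C3-C4 double bond. Bending the linear alkyne should add a geometric penalty. For the reaction energy, the forecaster reasoned that trading two pi bonds for two sigma bonds should release a great deal of energy. The lost ring delocalization, the bridged framework and the supposed loss of the alkyne's conjugation should claw much of that back. It concluded that the step should be exothermic, though only moderately.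

For what follows, energies are given in electronic energy at ωB97M-V/def2-TZVP//B3LYP-D3(BJ)/def2-SVP in the gas phase, unless something else is named, and a barrier is counted from the separated molecules. The calculation finds a 25.0 kcal/mol barrier in electronic energy above the separated molecules at ωB97M-V/def2-TZVP//B3LYP-D3(BJ)/def2-SVP in the gas phase. The blind forecast of 27.0 kcal/mol for the barrier in electronic energy above the separated molecules at ωB97M-V/def2-TZVP//B3LYP-D3(BJ)/def2-SVP in the gas phase lies 2.0 kcal/mol over the calculated value and counts as a hit.

That figure is a bare electronic energy, and the other kinds of energy come next. Zero-point energy is the vibrational energy that a molecule retains even at the bottom of its potential well. With that term the saddle point stands at a 25.4 kcal/mol barrier in electronic energy with zero-point energy above the separated molecules at ωB97M-V/def2-TZVP//B3LYP-D3(BJ)/def2-SVP in the gas phase. Enthalpy gives a 25.2 kcal/mol barrier in enthalpy above the separated molecules at ωB97M-V/def2-TZVP//B3LYP-D3(BJ)/def2-SVP in the gas phase. Free energy gives a 37.4 kcal/mol barrier in free energy (harmonic, 1 atm) above the separated molecules at ωB97M-V/def2-TZVP//B3LYP-D3(BJ)/def2-SVP in the gas phase. The treatment of low modes gives a 38.9 kcal/mol barrier in free energy (low modes after Grimme, 1 atm) above the separated molecules at ωB97M-V/def2-TZVP//B3LYP-D3(BJ)/def2-SVP in the gas phase. A change of standard state gives a 35.6 kcal/mol barrier in free energy (harmonic, 1 M) above the separated molecules at ωB97M-V/def2-TZVP//B3LYP-D3(BJ)/def2-SVP in the gas phase. Both changes at once give a 37.0 kcal/mol barrier in free energy (low modes after Grimme, 1 M) above the separated molecules at ωB97M-V/def2-TZVP//B3LYP-D3(BJ)/def2-SVP in the gas phase.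

The same saddle point also stands at a 32.1 kcal/mol barrier in electronic energy above the complex of the two partners at ωB97M-V/def2-TZVP//B3LYP-D3(BJ)/def2-SVP in the gas phase. The enthalpy count from there is a 31.0 kcal/mol barrier in enthalpy above the complex of the two partners at ωB97M-V/def2-TZVP//B3LYP-D3(BJ)/def2-SVP in the gas phase. The free-energy count from there is a 32.9 kcal/mol barrier in free energy (harmonic, 1 atm) above the complex of the two partners at ωB97M-V/def2-TZVP//B3LYP-D3(BJ)/def2-SVP in the gas phase. Counted from the complex of the two partners the barrier in electronic energy at B3LYP-D3(BJ)/def2-SVP in the gas phase is 9.3 kcal/mol higher than counted from the separated molecules. One caution: in a basis of this size each partner borrows the other's basis functions once the two are close, which lowers the complex and the transition state by a few kcal/mol against the separated molecules (basis-set superposition).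

The step leads to the bicyclic product. The two sides show a reaction energy in electronic energy between the separate, relaxed molecules of the two sides at ωB97M-V/def2-TZVP//B3LYP-D3(BJ)/def2-SVP in the gas phase that comes to -43.3 kcal/mol. The blind forecast of -19.0 kcal/mol for the reaction energy in electronic energy between the separate, relaxed molecules of the two sides at ωB97M-V/def2-TZVP//B3LYP-D3(BJ)/def2-SVP in the gas phase lies 24.3 kcal/mol over the calculated value. The path has a reaction energy in electronic energy between the minima at the two ends of the path at ωB97M-V/def2-TZVP//B3LYP-D3(BJ)/def2-SVP in the gas phase that comes to -35.6 kcal/mol. The same path shows a reaction energy in electronic energy between the minima at the two ends of the path at B3LYP-D3(BJ)/def2-SVP in the gas phase that comes to -31.2 kcal/mol.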